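We start with what is on the board: `CO[c:1]1o[cH:3][cH:4][cH:2]1.CC(=O)OC[CH:8]=[O:5]>>CO[C@:1]12O[C@H:3]([CH:4]=[CH:2]1)[C@@H:8](COC(C)=O)[O:5]2`. Here the furan `CO[c:1]1[cH:2][cH:4][cH:3]o1` meets the aldehyde `CC(=O)OC[CH:8]=[O:5]`. Two bonds form, C3-C8 and C1-O5. The methoxy group stands on C1, the ring carbon that takes up O5, and the acetoxymethyl group stands on the side chain of C8, the carbonyl carbon of the aldehyde. The ring oxygen is bonded to both C1 and C3. In the same drawing C8-O5 drops to a single bond, C3-C4 and C2-C1 each drop to a single bond, and C4-C2 rises to a double bond. Now we make one change: the oxygen of the methoxy group becomes sulfur, and we have the methylthio group on C1, as in `CSc1ccco1`, with the aldehyde untouched. The changed group sits directly on an atom that gains a bond. What does that swap do to the barrier?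

The forecaster pictured positive charge developing on C1 in the transition state. It reasoned that the group on C1 would act chiefly as a cation-stabilizing donor. It argued, probably mistakenly, that the larger, more polarizable lone pair of sulfur should stabilize that charge better than oxygen, which in fact overlaps better with carbon and is normally the stronger π donor on such a ring. It expected the methylthio furan to have a higher-lying occupied frontier orbital. The forecaster concluded that the methylthio member would have the lower barrier. It expected a difference of degree between two good donors.

Energies are given in electronic energy at ωB97M-V/def2-TZVP//B3LYP-D3(BJ)/def2-SVP in the gas phase and a barrier is counted from the separated molecules, unless something else is named. The members are compared by their exo transition states, and the endo ones are left out. The blind forecast that the methylthio member would have the lower barrier does not hold: the barrier in electronic energy above the separated molecules at ωB97M-V/def2-TZVP//B3LYP-D3(BJ)/def2-SVP in the gas phase for the methoxy member, 13.5 kcal/mol, is lower than that for the methylthio member, 19.2 kcal/mol. The barrier in electronic energy above the separated molecules at ωB97M-V/def2-TZVP//B3LYP-D3(BJ)/def2-SVP in the gas phase of the methylthio member lies 5.7 kcal/mol above that of the methoxy member. As to the size of that gap, the blind forecast of 1.5 kcal/mol for the gap by which the methylthio member would lie below the other, both barriers taken in electronic energy above the separated molecules at ωB97M-V/def2-TZVP//B3LYP-D3(BJ)/def2-SVP in the gas phase, came out 7.2 kcal/mol too large.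

Now we look at each transition state, one member beside the other. Bond orders are Wiberg bond orders in the IAO basis and charges are IAO charges, at B3LYP-D3(BJ)/def2-SVP. The group stands on C1, and our question goes to C1-O5. The share of its change in bond order that C1-O5 has made at the transition state of the methoxy member, 27%, is smaller than that at the transition state of the methylthio member, 33%. Then we take the other new bond, C3-C8. The share of its change in bond order that C3-C8 has made at the transition state of the methoxy member, 65%, is smaller than that at the transition state of the methylthio member, 71%. Setting the two new bonds against each other, we see that at the transition state of the methoxy member, C3-C8 is further along than C1-O5, and C3-C8 is further along than C1-O5 at the transition state of the methylthio member. The transition state is central in both members.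

What sits on the atom that carries the change? The charge on C1 at the transition state of the methoxy member, 0.48 e, is more positive than that at the transition state of the methylthio member, 0.17 e. At the other reacting atoms, the two members are about the same in the charge on C3, the charge on C8 and the charge on O5, all at the transition state.

Then come the bicyclic products `CO[C@@]12C=C[C@@H](O1)[C@@H](COC(C)=O)O2` and `CS[C@@]12C=C[C@@H](O1)[C@@H](COC(C)=O)O2`, and here the reaction energy in electronic energy between the separate, relaxed molecules of the two sides at ωB97M-V/def2-TZVP//B3LYP-D3(BJ)/def2-SVP in the gas phase for the methoxy member, -7.9 kcal/mol, is lower than that for the methylthio member, -1.1 kcal/mol. For a second reading of the two barriers, the barrier in electronic energy above the separated molecules at B3LYP-D3(BJ)/def2-SVP in the gas phase for the methoxy member, 10.8 kcal/mol, is lower than that for the methylthio member, 16.1 kcal/mol.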